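In the step `C[C:6]1([OH:2])C[CH2:3]1.[NH:4]=[CH2:7]>>C[C:6](C[CH2:3][CH2:7][NH2:4])=[O:2]`, which bonds change between which atoms, and what does its barrier come to in two kinds of calculation, beside the other steps of its class?

C7-C3 and N4-H2 have to be made, and C3-C6 and O2-H2 have to be broken. Its class: steps of two public data sets, computed anew, in which bonds between the same elements form, break and change their order in the same pattern.

The first reactant is a methyl-substituted cyclopropanol, a three-membered carbocycle of C6, C3 and one unlabelled methylene carbon. C6 is the ring carbon with the substituents: a methyl group and the hydroxyl group, which is O2 with its hydrogen H2. C3 is a ring methylene, bonded to C6 and to the unlabelled ring carbon. The second reactant is methanimine: C7 is a methylene end, doubly bonded to N4, and N4 bears one hydrogen. Neither reactant carries a formal charge, and the product carries none either.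

The step joins the two molecules. C7-C3 forms and links the imine carbon to a ring methylene of the cyclopropanol. C3-C6 breaks; it is a bond of the ring, so the three-membered ring opens. H2 passes from oxygen to nitrogen: O2-H2 breaks and N4-H2 forms. C6-O2 rises to a double bond, and C7-N4 drops to a single bond. At the saddle point the reacting atoms form a ring of six atoms, running C3, C6, O2, H2, N4, C7. The product is an open-chain amino ketone: new in it are the ketone at C6, which keeps its methyl group, and the primary amino group on C7, with N4 bearing the former H2 and its own hydrogen.

The geometries come from B3LYP-D3(BJ)/def2-SVP; the barriers, electronic energies in the gas phase, count from the separated molecules. The barrier of this step: 27.4 kcal/mol at B3LYP/def2-SVP; 22.2 kcal/mol at B3LYP-D3(BJ)/def2-SVP; the move, -5.2 kcal/mol. The 130 steps of its class computed alike show -6.7 kcal/mol in the median for that change, eight of ten between -8.1 kcal/mol and -5.5 kcal/mol: this step lies over the upper end of that span. A next step of this class computed alike: its barrier at B3LYP/def2-SVP plus the class's median, give or take 1.4 kcal/mol, is what to expect at B3LYP-D3(BJ)/def2-SVP: it held in eight of ten or more of these steps. For this step the sum did not come within the allowance: 20.7 kcal/mol, 1.5 kcal/mol from its barrier at B3LYP-D3(BJ)/def2-SVP; with nothing added the two barriers lie 5.2 kcal/mol apart; this step is one of the 130 steps counted.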